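Let me start with what sits on the reacting atoms. The diene is `[CH2:2]=[CH:4][CH:9]=[CH2:3]`. Its end carbons C2 and C3 are plain methylene ends, and C4 and C9 between them carry one hydrogen each. That molecule is a bare hydrocarbon. The other molecule is `COC(=O)C[CH:6]=[O:7]`. Its C6 is an aldehyde carbon, double-bonded to O7. C6 carries one hydrogen and one methylene group, and that methylene carries the ester group. The ester carbonyl stands one carbon away from C6. O7 is bonded to C6 alone.

Now I write the whole change as drawn: `[CH2:2]=[CH:4][CH:9]=[CH2:3].COC(=O)C[CH:6]=[O:7]>>COC(=O)C[C@H:6]1[CH2:2][CH:4]=[CH:9][CH2:3][O:7]1`. I commit to the bonds one at a time. C2-C6 forms. C3-O7 forms. Those are the two new bonds. C6-O7 drops to a single bond. C2-C4 and C9-C3 drop to single bonds. C4-C9 rises to a double bond. I walk round the product: C6, C2, C4, C9, C3, O7, and back to C6. That is a ring of six atoms, and the ester arm hangs from C6 outside it.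

So where is the fork? Both paths make these two bonds and reach `COC(=O)C[C@H]1CC=CCO1`. They go by two names, endo and exo. Each has its reacting atoms in a ring of six at the transition state. Those two names are what I have to tell apart.

Before I look at any number, I take up the forecast made from these structures. The forecaster reasoned that the ester stood too far from C6 to be conjugated with the carbonyl. The forecaster argued that a saturated group on C6 would gain little from orbital interaction on the endo path. The forecaster expected that the exo path would have the lower barrier.

The level is ωB97M-V/def2-TZVP//B3LYP-D3(BJ)/def2-SVP in the gas phase, the energies are given in electronic energy and a barrier is counted from the separated molecules, unless something else is named. On the barriers, the blind forecast that the exo path would have the lower barrier does not hold: the barrier in electronic energy above the separated molecules at ωB97M-V/def2-TZVP//B3LYP-D3(BJ)/def2-SVP in the gas phase on the endo path, 23.3 kcal/mol, and that on the exo path, 24.1 kcal/mol, are about the same.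

I put the gap on its own. The barrier in electronic energy above the separated molecules at ωB97M-V/def2-TZVP//B3LYP-D3(BJ)/def2-SVP in the gas phase of the exo path and that of the endo path lie 0.8 kcal/mol apart, which counts as about the same. I commit to the verdict here: the endo path and the exo path lie too close to name a winner.

Now I go to the product end of the two paths. The reaction energy in electronic energy between the separate, relaxed molecules of the two sides at ωB97M-V/def2-TZVP//B3LYP-D3(BJ)/def2-SVP in the gas phase on the endo path, -28.0 kcal/mol, and that on the exo path, -28.4 kcal/mol, are about the same.

I turn to the saddle points themselves. By bond order is meant the Wiberg bond order in the IAO basis, by charge the IAO charge, at B3LYP-D3(BJ)/def2-SVP. How far have C2-C6 and C3-O7 come, and what charge do C2, C3, C6 and O7 carry there? The two paths are about the same in the share of its change in bond order that C2-C6 has made, the share of its change in bond order that C3-O7 has made, the charge on C2, the charge on C3, the charge on C6 and the charge on O7, all at the transition state. Where on the path does each saddle point lie? The transition state is central in both paths.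

One more pair of barriers remains. The barrier in electronic energy above the separated molecules at B3LYP-D3(BJ)/def2-SVP in the gas phase on the endo path, 17.7 kcal/mol, and that on the exo path, 17.2 kcal/mol, are about the same.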